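Start with the drawing, since everything else hangs on it: `CC[C:6]#[N+:4][N-:8]C.O=[N+]([O-])c1ccc([C:1]#[CH:2])cc1>>CC[c:6]1[n:4][n:8](C)[cH:2][c:1]1-c1ccc([N+](=O)[O-])cc1`. The three-atom partner `CC[C:6]#[N+:4][N-:8]C` is the same in both members. It has an ethyl group on C6 and a methyl group on N8, with N4 between them. The alkyne `[CH:2]#[C:1]c1ccc([N+](=O)[O-])cc1` has a hydrogen on C2 and a 4-nitrophenyl group on C1. Two bonds form, C6-C1 and N8-C2. The product `CCc1nn(C)cc1-c1ccc([N+](=O)[O-])cc1` has a five-membered ring.

Now the one change. The second member has `[CH:2]#[C:1]B(OC)OC` as its alkyne, and it ends as `CC[c:6]1[n:4][n:8](C)[cH:2][c:1]1B(OC)OC`. The dimethoxyboryl group replaces the 4-nitrophenyl group and nothing else differs. The varied group stands directly on C1, an atom that gains a bond. In the first member, C1 carries a benzene ring with the nitro group opposite the point of attachment. In the second, boron is bonded straight to C1 and carries two methoxy groups.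

What to make of that from the structures alone? The forecaster reasoned that the barrier would be set mainly by how far the substituent would lower the alkyne's empty orbital. It expected the nitro group to pull on the triple bond only weakly across the ring. The forecaster thought the empty orbital on boron would conjugate straight into the triple bond. The forecaster judged that boron would still lower the empty orbital beyond what the remote nitro group would manage, despite the methoxy groups. The borylated alkyne should also bend more easily toward the ring. The forecaster concluded that the dimethoxyboryl member would have the lower barrier, and it expected a definite gap between the two.

The setting, unless another is named: electronic energy, ωB97M-V/def2-TZVP//B3LYP-D3(BJ)/def2-SVP, the gas phase, with a barrier measured from the separated molecules. The blind forecast that the dimethoxyboryl member would have the lower barrier holds: the barrier in electronic energy above the separated molecules at ωB97M-V/def2-TZVP//B3LYP-D3(BJ)/def2-SVP in the gas phase for the 4-nitrophenyl member, 4.4 kcal/mol, is higher than that for the dimethoxyboryl member, 2.7 kcal/mol. On the size of the gap, the blind forecast of 3.0 kcal/mol for the gap by which the dimethoxyboryl member would lie below the other, both barriers taken in electronic energy above the separated molecules at ωB97M-V/def2-TZVP//B3LYP-D3(BJ)/def2-SVP in the gas phase, came out 1.3 kcal/mol too large, which counts as a hit. In the calculation, going across the pair, the barrier in electronic energy above the separated molecules at ωB97M-V/def2-TZVP//B3LYP-D3(BJ)/def2-SVP in the gas phase of the dimethoxyboryl member lies 1.7 kcal/mol below that of the 4-nitrophenyl member.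

Next, each member's transition state. By bond order is meant the Wiberg bond order in the IAO basis, by charge the IAO charge, at B3LYP-D3(BJ)/def2-SVP. The transition state is early in both members.

The varied group stands on C1. The bond to ask about is C6-C1, and then N8-C2. Bond by bond and atom by atom, the two members are about the same in the share of its change in bond order that C6-C1 has made, the share of its change in bond order that N8-C2 has made, the charge on C6, the charge on N8 and the charge on C2, all at the transition state. C1 itself carries the change, and at this atom the charge on C1 at the transition state of the dimethoxyboryl member, -0.19 e, is more negative than that at the transition state of the 4-nitrophenyl member, -0.08 e.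

Then on to where each step ends. At the product side, the reaction energy in electronic energy between the separate, relaxed molecules of the two sides at ωB97M-V/def2-TZVP//B3LYP-D3(BJ)/def2-SVP in the gas phase for the 4-nitrophenyl member, -113.9 kcal/mol, is lower than that for the dimethoxyboryl member, -110.6 kcal/mol. One more comparison to keep for later, from the method behind the geometries: the barrier in electronic energy above the separated molecules at B3LYP-D3(BJ)/def2-SVP in the gas phase for the dimethoxyboryl member, -1.0 kcal/mol, is lower than that for the 4-nitrophenyl member, 0.5 kcal/mol.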